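What lay before the forecaster was a drawn reaction, `[F-:3].c1ccc([CH2:8][F:4])cc1>>c1ccc([CH2:8][F:3])cc1.[F-:4]`, the names of the two bonds that change, the method and the medium. No energy, no distance and no optimised structure lay before it. The drawing says this much: a fluoride ion meets a benzyl fluoride, the F3-C8 bond forms, the C8-F4 bond breaks, and what comes out is again a benzyl fluoride and a fluoride ion. For the names used below, partner A is `[F-]`, which bears F3, and partner B is `FCc1ccccc1`, which bears F4 and C8.

Where on the path would the transition state lie? The forecaster reasoned that an exchange of one fluoride for another leaves both sides alike in energy. It reasoned that the saddle point should therefore stand at the midpoint of the path, with both carbon-fluorine distances expected to be equal.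

How long would these two partial bonds be? The forecaster thought of an ordinary carbon-fluorine single bond as its starting value and expected each bond to be stretched beyond it. It reasoned that the neighbouring phenyl ring would allow a somewhat more open arrangement around C8, and it guessed one and the same length for both.

How high would the barrier be? The forecaster argued that the flat ring should leave the approach from the rear open and should steady the carbon at the saddle point. Against this, the forecaster judged fluoride to be a reluctant leaving group on a strong bond. It also expected the free ion to be well stabilised by the medium, which should make the climb from the separated molecules steeper. It expected an encounter complex to matter little for that reference.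

Now to the optimised saddle point, beginning with the forming bond. The structure has an F3-C8 distance of 1.95 Å at the transition state, against an F3-C8 distance of 1.42 Å at the product end of the path. The blind forecast of 1.83 Å for F3-C8 at the transition state was 0.12 Å too short, which counts as a hit.

The breaking bond is next. It begins with a C8-F4 distance of 1.43 Å at the reactant end of the path and shows a C8-F4 distance of 1.95 Å at the transition state. As to this length, the forecast of 1.83 Å for C8-F4 was 0.12 Å too short, which counts as a hit.

Is the arrangement of the three atoms in line? The computed geometry has an angle F3-C8-F4 of 169° at the transition state, and the vibrational analysis gives a single imaginary frequency of 472i cm-1.

How far has each bond come? A word on the measures: by bond order is meant the Wiberg bond order in the IAO basis, by charge the IAO charge, at B3LYP-D3(BJ)/ma-def2-SVP (with p functions on hydrogen). By these measures the saddle point carries an F3-C8 bond order of 0.34 at the transition state and a C8-F4 bond order of 0.34. In terms of progress, F3-C8 has covered 41% of the way to its product bond order, while C8-F4 has covered 59% of the way to its product bond order. On average the two forming and breaking bonds stand at 50% of their change in bond order. On the place of the saddle point along the path, the blind forecast that the transition state would be central holds: this is a central transition state.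

What does the climb consist of? Here the first energies are needed, and energies are given in electronic energy at ωB97M-V/def2-TZVP//B3LYP-D3(BJ)/ma-def2-SVP (with p functions on hydrogen) in a conductor-like polarizable continuum model of acetonitrile, unless something else is named, and a barrier is counted from the separated molecules; the geometries were optimised in that medium too. Bending and stretching the substrate takes 28.1 kcal/mol of electronic energy to distort partner B into its transition-state shape at B3LYP-D3(BJ)/ma-def2-SVP (with p functions on hydrogen) in a conductor-like polarizable continuum model of acetonitrile. Set against this cost is an electronic interaction energy of -9.1 kcal/mol between the two distorted partners at the transition state at B3LYP-D3(BJ)/ma-def2-SVP (with p functions on hydrogen) in a conductor-like polarizable continuum model of acetonitrile.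

How high is the barrier, then? With the other functionals the calculation finds a 22.1 kcal/mol barrier in electronic energy above the separated molecules at M06-2X/def2-TZVP//B3LYP-D3(BJ)/ma-def2-SVP (with p functions on hydrogen) in a conductor-like polarizable continuum model of acetonitrile. It also finds a 17.7 kcal/mol barrier in electronic energy above the separated molecules at PBE0-D3(BJ)/def2-TZVP//B3LYP-D3(BJ)/ma-def2-SVP (with p functions on hydrogen) in a conductor-like polarizable continuum model of acetonitrile. The value to be judged is a 17.2 kcal/mol barrier in electronic energy above the separated molecules at ωB97M-V/def2-TZVP//B3LYP-D3(BJ)/ma-def2-SVP (with p functions on hydrogen) in a conductor-like polarizable continuum model of acetonitrile. The blind forecast of 22.0 kcal/mol for the barrier in electronic energy above the separated molecules at ωB97M-V/def2-TZVP//B3LYP-D3(BJ)/ma-def2-SVP (with p functions on hydrogen) in a conductor-like polarizable continuum model of acetonitrile was 4.8 kcal/mol too high.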